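I start with what is drawn. The step is `FC(=C\Cl)/[CH:9]=[CH:6]\[CH:4]=[CH:2]/[CH3:3]>>F/C(=C\Cl)[CH2:9]/[CH:6]=[CH:4]\[CH:2]=[CH2:3]`. On the left, C3 is a methyl carbon on C2, and H3 is one of its hydrogens. C9 is an alkene carbon, double-bonded to C6. It carries a vinyl group whose inner carbon bears fluorine and whose outer carbon bears chlorine. Along the chain from C3 to C9 I count C2, C4 and C6.

As drawn, from left to right, this step is a [1,5]-sigmatropic hydrogen shift.

I commit to the bond changes. H3-C3 breaks and H3-C9 forms. C2-C4 drops to a single bond, and C6-C9 drops to a single bond. C3-C2 rises to a double bond, and C4-C6 rises to a double bond. On the right, C9 has four single bonds, one of them to the former H3, and C3 is a methylene end.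

Next I set down what a forecaster would reason from these structures alone. The forecaster reasoned that the carbon-hydrogen bond would have to be largely broken in a constrained cyclic geometry. The forecaster judged that the halogenated vinyl group would conjugate with the diene and lower the barrier only slightly. The forecaster expected the reactant to be favoured. It reasoned that the conjugation would be interrupted at C9. It expected a bare terminal methylene to be a poorly stabilised alkene, and it concluded that the step would be uphill.

Now the energies, and one convention for them: unless something else is named, an energy here is an electronic energy at ωB97M-V/def2-TZVP on geometries from B3LYP-D3(BJ)/def2-SVP in the gas phase, and a barrier is counted from the reactant at its lowest located minimum.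

How high is the climb? The calculation gives a barrier in electronic energy above the reactant at its lowest located minimum at ωB97M-V/def2-TZVP//B3LYP-D3(BJ)/def2-SVP in the gas phase that comes to 40.5 kcal/mol. On the height of the saddle point, the blind forecast of 36.0 kcal/mol for the barrier in electronic energy above the reactant at its lowest located minimum at ωB97M-V/def2-TZVP//B3LYP-D3(BJ)/def2-SVP in the gas phase lies 4.5 kcal/mol under the calculated value.

Next, the starting point. One molecule goes in, and one comes out. The path has a starting point of its own, the minimum at its reactant end. The same saddle point also carries a barrier in electronic energy above the minimum at the reactant end of the path at ωB97M-V/def2-TZVP//B3LYP-D3(BJ)/def2-SVP in the gas phase that comes to 37.4 kcal/mol.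

Now I hold the geometries and change the level. With the saddle point and the minima on both sides kept as optimised at B3LYP-D3(BJ)/def2-SVP, the barrier in electronic energy above the reactant at its lowest located minimum in the gas phase comes to 40.2 kcal/mol at B3LYP-D3(BJ)/def2-SVP, 44.6 kcal/mol at B3LYP/6-31G(d), 41.7 kcal/mol at M06-2X/6-31G(d), 40.8 kcal/mol at ωB97X-D/def2-TZVP and 40.5 kcal/mol at ωB97M-V/def2-TZVP. I take each shift in turn, always against the level of the geometry. Going from B3LYP-D3(BJ)/def2-SVP to B3LYP/6-31G(d)//B3LYP-D3(BJ)/def2-SVP, in electronic energy in the gas phase, raises the barrier, counted from the reactant at its lowest located minimum, by 4.4 kcal/mol. Next, going from B3LYP-D3(BJ)/def2-SVP to M06-2X/6-31G(d)//B3LYP-D3(BJ)/def2-SVP, in electronic energy in the gas phase, raises the barrier, counted from the reactant at its lowest located minimum, by 1.5 kcal/mol. Last, going from B3LYP-D3(BJ)/def2-SVP to ωB97X-D/def2-TZVP//B3LYP-D3(BJ)/def2-SVP, in electronic energy in the gas phase, moves the barrier, counted from the reactant at its lowest located minimum, by 0.6 kcal/mol, which counts as about the same.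

That leaves the question of where the step leads. The path ends with a reaction energy of 1.2 kcal/mol in electronic energy between the minima at the two ends of the path at ωB97M-V/def2-TZVP//B3LYP-D3(BJ)/def2-SVP in the gas phase. The geometry's own level shows a reaction energy of 3.7 kcal/mol in electronic energy between the minima at the two ends of the path at B3LYP-D3(BJ)/def2-SVP in the gas phase. I also find a reaction energy of 2.7 kcal/mol in electronic energy between the separate, relaxed molecules of the two sides at ωB97M-V/def2-TZVP//B3LYP-D3(BJ)/def2-SVP in the gas phase. The blind forecast of 6.0 kcal/mol for the reaction energy in electronic energy between the separate, relaxed molecules of the two sides at ωB97M-V/def2-TZVP//B3LYP-D3(BJ)/def2-SVP in the gas phase lies 3.3 kcal/mol over the calculated value.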